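How does this azide become a ring, atom by atom, and what barrier does the step have?

The groups on the reacting atoms can be read straight off the drawing: `COC(=O)Oc1ccc(/[C:1](=[N:3]\C)[N:2]=[N+:6]=[N-:5])cc1>>COC(=O)Oc1ccc(-[c:1]2[n:3](C)[n:5][n:6][n:2]2)cc1`. The step drawn here, read from left to right, is an azide-tetrazole ring closure.

Start at C1, the one carbon among the reacting atoms. In the reactant `C/[N:3]=[C:1](/[N:2]=[N+:6]=[N-:5])c1ccc(OC(=O)OC)cc1` it carries a benzene ring, a double bond to N3 and a single bond to N2. The benzene ring bears a methyl carbonate group, attached through oxygen at the position para to C1. N3 carries a methyl group beside its double bond to C1. N2 is the inner nitrogen of the azide group, the chain N2, N6, N5. That chain is drawn with double bonds along it, a formal positive charge on the central atom N6 and a formal negative charge on the end atom N5. N5 is bonded to N6 alone, and N3 and N5 share no bond in the reactant.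

Now count along the chain. The path from N3 through C1, N2 and N6 to N5 runs over four bonds, so a new bond between its two ends closes a five-membered ring. That new bond is N3-N5. C1-N2 gains double-bond character, and N3-C1 and N2-N6 each drop to a single bond. The product `COC(=O)Oc1ccc(-[c:1]2[n:2][n:6][n:5][n:3]2C)cc1` is a tetrazole, drawn with no formal charges: a ring of one carbon and four nitrogen atoms. In it C1 bears the benzene ring, and N3 bears the methyl group and has N5 as its new neighbour.

Barriers from the reactant at its lowest located minimum, in electronic energy, in the gas phase, on geometries optimised at B3LYP-D3(BJ)/def2-SVP. This step's barrier reads 13.0 kcal/mol at B3LYP-D3(BJ)/def2-SVP and 13.9 kcal/mol at ωB97M-V/def2-TZVP, a move by +0.9 kcal/mol. Its class, 355 steps computed alike, has a median of -0.4 kcal/mol for that change, with eight of ten from -1.0 kcal/mol to +0.8 kcal/mol: this step lies over the upper end of that span. Between B3LYP-D3(BJ)/def2-SVP and ωB97M-V/def2-TZVP the class's median move is small, -0.4 kcal/mol: on a next step of this class computed alike it is the allowance that counts: 1.2 kcal/mol around the barrier at B3LYP-D3(BJ)/def2-SVP with the median added, as in eight of ten or more of these steps. On this step itself 13.0 kcal/mol with the median added gives 12.6 kcal/mol, 1.3 kcal/mol from the 13.9 kcal/mol at ωB97M-V/def2-TZVP: outside that allowance.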